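In `CCC(C)=[C:8]=[O:2].C[C:7](F)=[C:6]=O>>CC/C(C)=[C:8]1/[O:2][C:6](=O)[C@@:7]1(C)F`, an ethyl group and a methyl group sit on the carbon next to C8, the central ketene carbon of the left-hand molecule, and C8 is doubly bonded to O2. In the fluorinated ketene, a methyl group and a fluorine atom sit directly on C7, which is doubly bonded to C6, the central ketene carbon; C6 also carries an unlabelled oxygen atom. None of the four labelled atoms bears a hydrogen atom. As drawn, from left to right, this step is a [2+2] cycloaddition of two ketenes to a 4-alkylidene beta-lactone (the diketene type). The ethyl methyl ketene reacts at its carbon-oxygen double bond, C8-O2, and the fluorinated ketene reacts at its carbon-carbon double bond, C7-C6. The double bond from C8 to the carbon bearing ethyl and methyl and the double bond from C6 to its unlabelled oxygen stay double as drawn. Two bonds form between the molecules: C7-C8 joins the fluorine-bearing carbon to the central carbon of the other ketene, and C6-O2 joins the central carbon of the fluorinated ketene to the oxygen of the other ketene. C8-O2 drops to a single bond, and C7-C6 drops to a single bond. The product contains a new four-membered ring of three carbon atoms and one oxygen atom. O2 now links C8 and C6, C6 is a carbonyl carbon, and C8 bears an exocyclic double bond. C7 is a saturated carbon bearing methyl and fluorine, and the drawing gives it one defined configuration. Counted from the separated molecules: electronic energies, gas phase, geometries from B3LYP-D3(BJ)/def2-SVP throughout. From B3LYP-D3(BJ)/def2-SVP to ωB97M-V/def2-TZVP this step's barrier goes from 13.5 kcal/mol to 16.5 kcal/mol: by +3.0 kcal/mol. In its class, 266 steps computed alike, the same change comes to +2.4 kcal/mol in the median and to between +0.7 kcal/mol and +3.4 kcal/mol in eight of ten: this step lies inside that span. What to allow for on a next step of this class computed alike: 1.7 kcal/mol around the barrier at B3LYP-D3(BJ)/def2-SVP with the class's median added, as in eight of ten or more of these steps. Tried on this step: 15.9 kcal/mol expected, 16.5 kcal/mol found at ωB97M-V/def2-TZVP: off by 0.6 kcal/mol, inside the allowance.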